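At the reactant end of the path stand two molecules, and the reaction as drawn is `C[C:7]#[N+:6][CH2-:1].C=[C:5]=[CH2:8]>>C=[C:5]1[C:7](C)=[N:6][CH2:1][CH2:8]1`. In the first, `C[C:7]#[N+:6][CH2-:1]`, C1 is a methylene end with a formal negative charge, N6 bears the formal positive charge and is triply bonded to C7, and C7 carries a methyl group. The second, `C=[C:5]=[CH2:8]`, has three carbons in a row joined by two double bonds: C5 is the middle carbon and C8 is one of the two methylene ends. Neither C5 nor C8 bears a formal charge.

The step drawn here, read from left to right, is a 1,3-dipolar cycloaddition of a nitrile ylide to an alkene.

Each new bond joins a carbon of the first molecule to a carbon of the second. Two bonds form, C7-C5 and C1-C8, and C5-C8 drops to a single bond. The product, `C=[C:5]1[CH2:8][CH2:1][N:6]=[C:7]1C`, holds a five-membered ring. That ring runs through C5, C7, N6, C1 and C8. C7 keeps its methyl group and is double-bonded to N6, and the unlabelled methylene end of the second molecule stays outside the ring, on C5.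

Energies and bond orders come in now, and both need a convention. Unless something else is named, barriers are counted from the complex of the two partners and given in electronic energy, in the gas phase, at B3LYP-D3(BJ)/def2-SVP. The bond orders are of Wiberg's kind, in the IAO basis and the charges are IAO charges.

The atoms to watch are the two pairs that must bond. How far do C7 and C5 stand apart, and C1 and C8? Once 3% of the stretch of the path in which the bonds change lies behind, the electronic energy at B3LYP-D3(BJ)/def2-SVP in the gas phase has come to 6.5 kcal/mol above the complex of the two partners; C7-C5 measures 2.71 Å (bond order 0.06), C1-C8 measures 2.96 Å (0.06).

The path has a single stage. Where on it does the transition state lie? 31% of the stretch of the path in which the bonds change lies before the transition state.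

How high does that transition state stand? The calculation gives a 9.4 kcal/mol barrier at B3LYP-D3(BJ)/def2-SVP in the gas phase, in electronic energy, above the complex of the two partners. Beside it comes an 11.1 kcal/mol barrier at ωB97M-V/def2-TZVP//B3LYP-D3(BJ)/def2-SVP in the gas phase, in electronic energy, above the complex of the two partners.

How far have the bond changes come at that point? Judged by how far the bond changes have come at the transition state, 20% on average (under 40% early, over 60% late), the transition state is early; the per cent of the stretch says where it lies on the way, which is another measure.

What do C7-C5 and C1-C8 look like on the product side of the transition state? Once 77% of the stretch of the path in which the bonds change lies behind, the electronic energy at B3LYP-D3(BJ)/def2-SVP in the gas phase has come to 30.1 kcal/mol below the complex of the two partners; C7-C5 measures 1.81 Å (bond order 0.84), C1-C8 measures 2.10 Å (0.81).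

From the point at 77% of that stretch the energy has 51.5 kcal/mol yet to fall to the minimum at the product end of the path. The whole step carries a reaction energy of -81.6 kcal/mol at B3LYP-D3(BJ)/def2-SVP in the gas phase, in electronic energy, between the minima at the two ends of the path.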